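Start with the drawing and what sits on the reacting atoms: `[F:1][C:5][F:7].CC(C)O[C:8]#[C:3]c1ccccc1>>CC(C)O[C:8]1=[C:3](c2ccccc2)[C@:5]1([F:1])[F:7]`. As drawn, from left to right, this step is an addition of a singlet carbene to an alkyne (a cyclopropene forms). One molecule on the left, `[F:1][C:5][F:7]`, is a single carbon, C5, carrying two fluorine atoms, F1 and F7; those two bonds are all that C5 has on this side, and C5 is the carbene carbon. The other molecule, `CC(C)O[C:8]#[C:3]c1ccccc1`, is an alkyne whose two ends differ. C8, one end of the triple bond, carries an isopropoxy group through its oxygen atom. C3, the other end, carries a phenyl ring directly. None of the three reacting carbons has a hydrogen on it, and the drawing shows no formal charge on any atom of either side. On the right stands one molecule, `CC(C)O[C:8]1=[C:3](c2ccccc2)[C:5]1([F:1])[F:7]`, which contains a ring of three carbons: C3, C5 and C8. Two bonds are new on this side, C5-C8 and C5-C3, and each alkyne carbon takes one of them to the same atom. C5 now has four bonds and is the saturated corner of the ring. The link between C8 and C3 is a triple bond in the alkyne and a double bond in the ring. The drawing marks no bond as broken: C8-C3 gives up one of its three lines, and the two atoms stay joined. In this class two molecules become one; a single level serves throughout, B3LYP-D3(BJ)/def2-SVP in the gas phase, for geometries and harmonic frequencies too; a reaction energy here is the product side's energy less the reactant side's, taken between the separate, relaxed molecules of the two sides; each species counts as an ideal gas at 1 atm, 298.15 K. In electronic energy the reaction energy is -65.6 kcal/mol, in free energy -48.2 kcal/mol: this step's correction comes to +17.4 kcal/mol. Two molecules end as one, so free motion has turned into vibration: the entropy term alone comes to +14.4 kcal/mol; the rest of the correction, +3.0 kcal/mol, is zero-point energy and thermal enthalpy. Taking every class together, over 22,021 computed steps in which two molecules become one, none larger than 28 non-hydrogen atoms, the corrections have their median at +18.1 kcal/mol; +16.1 kcal/mol to +19.7 kcal/mol holds four in five; for a similar step of a class not counted here: add 18.1 kcal/mol to its electronic reaction energy; margin 2.0 kcal/mol. The margin is too narrow for some kinds of joining, though, whose correction is only about 15 kcal/mol. In this one class 239 steps are counted: median correction +16.0 kcal/mol, four fifths of them between +15.2 kcal/mol and +16.9 kcal/mol; this step lies over that range. To estimate the reaction energy in free energy of a further step of this class, add 16.0 kcal/mol to its electronic reaction energy and allow 0.9 kcal/mol, that range's farthest reach from its median; what the margin covers is the correction's spread, not the error of a reaction energy. Here the rule by the count of molecules yields -47.5 kcal/mol and the calculation -48.2 kcal/mol: a gap of 0.7 kcal/mol, inside that rule's margin of 2.0 kcal/mol. By the class's rule the estimate is -65.6 kcal/mol plus 16.0 kcal/mol, or -49.6 kcal/mol: a gap of 1.4 kcal/mol to the computed -48.2 kcal/mol, outside that rule's margin of 0.9 kcal/mol; here the coarser rule comes nearer. With the geometries unchanged, a better level, ωB97M-V/def2-TZVP, gives this step an electronic reaction energy of -59.3 kcal/mol.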